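`Clc1n[c:10]([c:6](-[c:1]2[c:8]3c(cc(O)cc3oc(=O)[cH:9]2)[OH:5])[cH:7]c1F)[Cl:3]`

The part that moves is the single bond C6-C1 in `Clc1n[c:10]([c:6](-[c:1]2[c:8]3c(cc(O)cc3oc(=O)[cH:9]2)[OH:5])[cH:7]c1F)[Cl:3]`; it joins a pyridine ring at C6 to a lactone ring at C1, and that lactone ring is fused to a phenol ring whose hydroxyl oxygen O5 sits on the carbon beside C8. No bond forms or breaks: this is the passage of two linked aromatic rings through one plane. Around C6-C1, C8 belongs to a fused ring, C9 bears a hydrogen, C10 bears a chlorine and C7 bears a hydrogen. Going through the plane brings C10 past C9 and C7 past C8. Both energies and geometries were obtained with a neural network potential named OrbMol v2.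

The forecaster saw C1 hemmed in on both sides, by the small H9 on C9 and by the ring-fusion carbon C8, with the hydroxyl oxygen O5 beside it in a peri position. On the pyridine it counted one bulky chlorine, Cl3, and one small hydrogen, H7. These contacts, it reasoned, held the rings almost at right angles at the start, with a little departure as the hydroxyl hydrogen leaned toward the pyridine for a weak attraction. It judged this flat form the easier of the two, as the chlorine met H9 rather than the hydroxyl. Even so, it saw two serious contacts at once, Cl3 against H9 and, worse, H7 driven into O5 and the fused ring edge. Swinging the hydroxyl hydrogen away, bending the rings and stretching the central bond offered only partial relief, while the conjugation gained in the flat form seemed minor. Crowded aryl naphthalene frameworks then served as its yardstick for the barrier.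

The potential was fitted to ωB97M-V/def2-TZVPD. In the first minimum the twist about C6-C1 is about 70°, at the transition state 18°, in the second minimum about 70°. The guess of 80° for the twist at the start was about 10° too wide. The dihedral angle C10-C6-C1-C8 measures 155° in the transition structure. The angle C6-C1-C8 is 123° in the first minimum, 124° in the transition state and 123° in the second minimum. C6-C1 stands at 1.50 Å in the transition structure, against 1.49 Å in the first minimum and 1.49 Å in the second minimum. Where C10 passes C9, the nearest approach is Cl3···H9 at 2.35 Å. At the saddle point, where C7 meets C8, H7···O5 is down to 1.94 Å. Gas-phase electronic energy is meant, measured from the starting minimum, save where noted. The path from start to end makes a climb of 22.3 kcal/mol in electronic energy to the saddle point. One starting conformer underlies the barrier. On the barrier in electronic energy the forecaster said 22.0 kcal/mol, which is 0.3 kcal/mol too low. The calculation also gives 23.1 kcal/mol as the free energy of activation at 298 K (Grimme's treatment of low modes). The end lies at 0.0 kcal/mol in electronic energy against the start, which counts as level. In free energy at 298 K, end minus start is 0.0 kcal/mol. A second flat form, C10 beside C8, was left out.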